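A: The step as drawn is `CO[C:6]([O:4][C@H:2](c1ccc(C#N)cc1)[CH:9]=[CH2:8])=[CH2:1]>>CO[C:6](=[O:4])[CH2:1][CH2:8]/[CH:9]=[CH:2]/c1ccc(C#N)cc1`. C6 bears a methoxy group, O4 and the methylene end C1. C2 bears a hydrogen, an aryl ring with a para cyano group, and the vinyl unit of C9 and C8.

B: Which bonds must change?

A: C1-C8 forms and O4-C2 breaks. C6-O4 rises to a double bond and C2-C9 rises to a double bond. C1-C6 drops to a single bond and C9-C8 drops to a single bond. At the transition state the reacting atoms form a ring of six atoms, in a chair.

A: The step drawn here, read from left to right, is a Claisen-type [3,3]-sigmatropic rearrangement of an allyl vinyl or allyl aryl ether, sulfide or amine.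

B: What would one expect from the structures alone for the height of the climb?

A: The forecaster reasoned that the methoxy group on C6 would push the transition state toward a dipolar character. The breaking carbon-oxygen bond should run ahead, with positive charge building on C2. The aryl ring should stabilise that charge. The forecaster thought the cyano group would blunt part of that benefit. The forecaster judged that the net barrier should stay below that of the unsubstituted case.

B: And for the whole step?

A: The forecaster expected a strongly downhill step. The forecaster reasoned that a carbonyl double bond and a carbon-carbon single bond would replace a carbon-oxygen single bond and a carbon-carbon double bond. It thought the new alkene would also gain from conjugation with the aryl ring.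

B: How high is the barrier, then?

A: For all that comes, energies are given in electronic energy at ωB97M-V/def2-TZVP//B3LYP-D3(BJ)/def2-SVP in the gas phase and a barrier is counted from the reactant at its lowest located minimum, unless something else is named. The calculation gives a 23.1 kcal/mol barrier above the reactant at its lowest located minimum, in electronic energy at ωB97M-V/def2-TZVP//B3LYP-D3(BJ)/def2-SVP in the gas phase. On that height, the blind forecast of 24.0 kcal/mol for the barrier in electronic energy above the reactant at its lowest located minimum at ωB97M-V/def2-TZVP//B3LYP-D3(BJ)/def2-SVP in the gas phase turned out 0.9 kcal/mol too high, which counts as a hit.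

B: And with zero-point energy?

A: That brings a 21.7 kcal/mol barrier above the reactant at its lowest located minimum, in electronic energy with zero-point energy at ωB97M-V/def2-TZVP//B3LYP-D3(BJ)/def2-SVP in the gas phase.

B: Enthalpy?

A: There the calculation has a 21.5 kcal/mol barrier above the reactant at its lowest located minimum, in enthalpy at ωB97M-V/def2-TZVP//B3LYP-D3(BJ)/def2-SVP in the gas phase.

B: Free energy?

A: The harmonic treatment comes to a 23.0 kcal/mol barrier above the reactant at its lowest located minimum, in free energy (harmonic, 1 atm) at ωB97M-V/def2-TZVP//B3LYP-D3(BJ)/def2-SVP in the gas phase. The low modes give a 22.3 kcal/mol barrier above the reactant at its lowest located minimum, in free energy (low modes after Grimme, 1 atm) at ωB97M-V/def2-TZVP//B3LYP-D3(BJ)/def2-SVP in the gas phase.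

B: What is a standard state?

A: It is the reference concentration of dissolved species, or the reference pressure of a gas, to which a free energy is referred. The molar state gives a 23.0 kcal/mol barrier above the reactant at its lowest located minimum, in free energy (harmonic, 1 M) at ωB97M-V/def2-TZVP//B3LYP-D3(BJ)/def2-SVP in the gas phase. With the low modes it gives a 22.3 kcal/mol barrier above the reactant at its lowest located minimum, in free energy (low modes after Grimme, 1 M) at ωB97M-V/def2-TZVP//B3LYP-D3(BJ)/def2-SVP in the gas phase.

B: What do other levels give on the same geometries?

A: One set of structures, the saddle point and the minima on both sides as optimised at B3LYP-D3(BJ)/def2-SVP, gives a barrier in electronic energy above the reactant at its lowest located minimum in the gas phase of 17.8 kcal/mol at B3LYP-D3(BJ)/def2-SVP, 15.8 kcal/mol at B3LYP-D3(BJ)/def2-TZVP, 23.6 kcal/mol at M06-2X/6-31G(d), 24.6 kcal/mol at ωB97X-D/def2-SVP and 23.1 kcal/mol at ωB97M-V/def2-TZVP.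

B: And each against the level of the geometry?

A: On the same functional, set against B3LYP-D3(BJ)/def2-SVP, B3LYP-D3(BJ)/def2-TZVP//B3LYP-D3(BJ)/def2-SVP lowers the barrier, counted from the reactant at its lowest located minimum, by 2.0 kcal/mol; both barriers are in electronic energy in the gas phase. Next, set against B3LYP-D3(BJ)/def2-SVP, M06-2X/6-31G(d)//B3LYP-D3(BJ)/def2-SVP raises the barrier, counted from the reactant at its lowest located minimum, by 5.8 kcal/mol; both barriers are in electronic energy in the gas phase. Then, set against B3LYP-D3(BJ)/def2-SVP, ωB97X-D/def2-SVP//B3LYP-D3(BJ)/def2-SVP raises the barrier, counted from the reactant at its lowest located minimum, by 6.8 kcal/mol; both barriers are in electronic energy in the gas phase.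

B: Where does the step lead?

A: The path ends at a reaction energy of -41.0 kcal/mol between the minima at the two ends of the path, in electronic energy at ωB97M-V/def2-TZVP//B3LYP-D3(BJ)/def2-SVP in the gas phase. The level of the geometry has a reaction energy of -42.4 kcal/mol between the minima at the two ends of the path, in electronic energy at B3LYP-D3(BJ)/def2-SVP in the gas phase. The calculation also has a reaction energy of -38.3 kcal/mol between the reactant and the product, each at its lowest located minimum, in electronic energy at ωB97M-V/def2-TZVP//B3LYP-D3(BJ)/def2-SVP in the gas phase. The blind forecast of -24.0 kcal/mol for the reaction energy in electronic energy between the reactant and the product, each at its lowest located minimum at ωB97M-V/def2-TZVP//B3LYP-D3(BJ)/def2-SVP in the gas phase turned out 14.3 kcal/mol too high.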